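Let us start with what is drawn on the board. The diene `[CH2:4]=[CH:7]/[CH:3]=[CH:5]/OC` has a methoxy group on its terminal carbon C5, and C5 also bears one hydrogen. Its other terminus, C4, is a bare methylene end. Between them stand C3 and C7, each with one hydrogen. The dienophile `N#C/[CH:1]=[CH:8]\C#N` has a cyano group on C1 and another on C8, drawn cis, and each of these two carbons bears one hydrogen.

Now we connect the ends. C4 meets C1 and C5 meets C8, two new bonds form, and a six-membered ring closes. Around that ring, C7-C3 rises to a double bond, while C4-C7, C3-C5 and C1-C8 each drop to a single bond. Let us write the endo path in full: `CO/[CH:5]=[CH:3]/[CH:7]=[CH2:4].N#C/[CH:1]=[CH:8]\C#N>>CO[C@H:5]1[CH:3]=[CH:7][CH2:4][C@@H:1](C#N)[C@H:8]1C#N`. The exo path starts from the same two molecules and changes the same bonds, and it ends in `CO[C@@H:5]1[CH:3]=[CH:7][CH2:4][C@@H:1](C#N)[C@H:8]1C#N`, where the endo path ends in `CO[C@H:5]1[CH:3]=[CH:7][CH2:4][C@@H:1](C#N)[C@H:8]1C#N`. As drawn, these two products differ in the configuration at C5. The fork has one set of bonds and two names, endo and exo, and on each path the reacting atoms form a ring of six atoms at the transition state.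

What should tell the two apart? The forecaster pictured the cyano groups over the diene framework on the endo path. It reasoned that they would lie close to the diene there and would interact with its occupied orbital. The forecaster thought that these contacts would be lost on the exo path. The forecaster expected that the endo path would have the lower barrier.

The level is ωB97M-V/def2-TZVP//B3LYP-D3(BJ)/def2-SVP in the gas phase and the energies are given in electronic energy, unless something else is named; a barrier is counted from the separated molecules. As to the two barriers, the blind forecast that the endo path would have the lower barrier does not hold: the barrier in electronic energy above the separated molecules at ωB97M-V/def2-TZVP//B3LYP-D3(BJ)/def2-SVP in the gas phase on the exo path, 15.5 kcal/mol, and that on the endo path, 14.6 kcal/mol, are about the same.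

Turning to the gap between the paths, the barrier in electronic energy above the separated molecules at ωB97M-V/def2-TZVP//B3LYP-D3(BJ)/def2-SVP in the gas phase of the endo path and that of the exo path lie 0.9 kcal/mol apart, which counts as about the same. The endo path and the exo path lie too close to name a winner.

Now we go inside the two transition states, and first a word on our measure: bond orders are Wiberg bond orders in the IAO basis, at B3LYP-D3(BJ)/def2-SVP. Where on the path do these structures stand? The transition state is early in both paths. What of the two forming bonds, C4-C1 and C5-C8? Taking the exo path and then the endo path, at the exo transition state, C4-C1 is further along than C5-C8, and at the endo transition state, C5-C8 is less advanced than C4-C1. Setting the two paths directly beside each other, the two paths are about the same in the mean share of their change in bond order that the two forming bonds have made, the share of its change in bond order that C4-C1 has made, the share of its change in bond order that C5-C8 has made and the synchronicity, all at the transition state.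

We leave the transition states and go on to the two products, each as a relaxed molecule. The reaction energy in electronic energy between the separate, relaxed molecules of the two sides at ωB97M-V/def2-TZVP//B3LYP-D3(BJ)/def2-SVP in the gas phase on the endo path, -43.5 kcal/mol, is higher than that on the exo path, -44.9 kcal/mol.

Last, we return to the two barriers with the energies from the geometry optimisations themselves: the barrier in electronic energy above the separated molecules at B3LYP-D3(BJ)/def2-SVP in the gas phase on the exo path, 9.1 kcal/mol, and that on the endo path, 8.5 kcal/mol, are about the same.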